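The forecaster had before it only the drawn structures, the list of bonds that change, and the question of what was wanted; no energy, no distance and no bond order from the calculation was available to it. What the drawings show can be stated at once. Partner A is `C[C:4]#[N+:9][O-:8]`, which bears C4, O8 and N9, and partner B is `CO[C:6]1=[CH:2]CCCC1=O`, which bears C2 and C6. In partner A a methyl group sits on C4, and the chain C4, N9, O8 carries a positive formal charge on nitrogen and a negative one on oxygen. In partner B the double bond C2-C6 lies inside a six-membered ring, C6 bears a methoxy group and is the neighbour of the ring carbonyl carbon, and C2 bears a hydrogen. The whole change is `C[C:4]#[N+:9][O-:8].CO[C:6]1=[CH:2]CCCC1=O>>CO[C@@:6]12C(=O)CCC[C@@H:2]1[C:4](C)=[N:9][O:8]2`. Two bonds form, C4-C2 and O8-C6, and with them a ring of five atoms closes onto the carbocycle, giving `CO[C@]12ON=C(C)[C@H]1CCCC2=O`.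

From these drawings the forecaster reasoned that both new bonds would be made in a single step. It reasoned that the carbonyl group should make C2 the more electrophilic end of the double bond. The forecaster mistook the carbon end of partner A for the nucleophilic terminus, which in a nitrile oxide is the oxygen, and so expected C4 to reach C2 while the oxygen end was still distant from C6. The forecaster argued that the methoxy group and the full substitution at C6 would hold the carbon-oxygen bond back further. It therefore expected two unequal distances at the saddle point, the carbon-carbon one being the shorter. On the barrier, the forecaster judged that additions of this kind should be easy, that the carbonyl group would help, and that the substitution of the ring olefin would take part of that help away again. It also assumed that the count would start from a complex already bound below the separated partners. Since the forecaster expected a strongly exothermic reaction with long forming bonds, it guessed a transition state on the early side.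

Geometry comes before energy. The optimised saddle point, whose reacting atoms form a ring of five atoms, has a single imaginary frequency of 389i cm-1, and in it one finds C4-C2 measuring 2.19 Å at the transition state. On this distance, the forecast of 2.15 Å for C4-C2 is 0.04 Å shorter than the calculated value and counts as a hit. The second contact is O8-C6 measuring 2.57 Å. The forecast of 2.45 Å for O8-C6 is 0.12 Å shorter than the calculated value and counts as a hit. For reference, the finished ring has C4-C2 measuring 1.51 Å at the product end of the path and O8-C6 measuring 1.44 Å. The motion along the imaginary mode is divided unevenly: of the stretching of the two forming bonds in the imaginary mode, C4-C2 makes up 84%.

How far the electronic reorganisation has gone needs a definition: by bond order is meant the Wiberg bond order in the IAO basis, by charge the IAO charge, at B3LYP-D3(BJ)/def2-SVP. On that scale the bond order of C4-C2 at the transition state, 0.29, is larger than that of O8-C6, 0.11. Among the bonds of the starting materials, the calculation shows a bond order of 2.12 for C4-N9 at the transition state, a bond order of 1.48 for C2-C6 and a bond order of 1.38 for N9-O8. Expressed as progress, the two forming bonds have made 21% of their change in bond order on average. Regarding the place of the saddle point on the path, the blind forecast that the transition state would be early holds: the transition state is early.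

The energies remain, and their convention is stated once: the level is B3LYP-D3(BJ)/def2-TZVP//B3LYP-D3(BJ)/def2-SVP in the gas phase and the energies are given in electronic energy, unless something else is named; a barrier is counted from the complex of the two partners. The two ends of the path are separated by a -32.6 kcal/mol reaction energy in electronic energy between the minima at the two ends of the path at B3LYP-D3(BJ)/def2-TZVP//B3LYP-D3(BJ)/def2-SVP in the gas phase. The choice of functional matters for the climb, as seen in a barrier of 17.3 kcal/mol in electronic energy above the complex of the two partners at M06-2X/def2-TZVP//B3LYP-D3(BJ)/def2-SVP in the gas phase. A continuum environment also acts on it: going from the gas phase to the SMD (solvation model based on density) continuum model of acetonitrile at B3LYP-D3(BJ)/def2-SVP, in electronic energy, raises the barrier, counted from the separated molecules, by 3.6 kcal/mol. At the reference convention the computed profile has a barrier of 12.3 kcal/mol in electronic energy above the complex of the two partners at B3LYP-D3(BJ)/def2-TZVP//B3LYP-D3(BJ)/def2-SVP in the gas phase. As to this quantity, the blind forecast of 13.0 kcal/mol for the barrier in electronic energy above the complex of the two partners at B3LYP-D3(BJ)/def2-TZVP//B3LYP-D3(BJ)/def2-SVP in the gas phase lies 0.7 kcal/mol over the calculated value and counts as a hit. For steps of this kind the more reliable ωB97M-V/def2-TZVP puts the reaction energy about 12 kcal/mol lower than B3LYP-D3(BJ)/def2-TZVP does, which would make it about -45 kcal/mol for this step.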